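Let us stand at the reactant end of the path, where every bond is still as drawn, and put the step on the board: `C[C:5](C)=[O+:4][O-:9].COCC[OH:1]>>COCC[O:1][C:5](C)(C)[O:4][OH:9]`. As drawn, from left to right, this step is a gas-phase addition of the O-H bond of a single water or alcohol molecule across a carbonyl oxide.

On the left we have two molecules. One is the carbonyl oxide: C5 carries two methyl groups and a double bond to O4, O4 carries a formal positive charge and is joined to O9, and O9 carries a formal negative charge. The other is the alcohol: a methoxyethyl chain ends in O1, and O1 carries H1. On the right the two are one molecule. C5 now holds O1 and O4 as well as its two methyl groups, O4 is joined to O9, and O9 carries the former H1. Both formal charges are gone. So C5-O1 forms, O9-H1 forms and O1-H1 breaks, and C5-O4 drops to a single bond. The drawing gives us the two ends and nothing in between.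

Two conventions go on the board for everything that comes. What follows is electronic energy at B3LYP-D3(BJ)/def2-SVP in the gas phase wherever nothing else is named, with each barrier counted from the complex of the two partners. Alongside that, the bond orders are of Wiberg's kind, in the IAO basis. The path runs in one stage.

We put our eyes on C5-O1, O9-H1 and O1-H1: at 24% of the stretch of the path in which the bonds change the electronic energy at B3LYP-D3(BJ)/def2-SVP in the gas phase is 8.6 kcal/mol above the complex of the two partners, with C5-O1 at 2.12 Å (bond order 0.22), O9-H1 at 1.52 Å (0.23), O1-H1 at 1.04 Å (0.65).

Where on this stretch does the transition state lie? The transition state comes at 33% of the stretch of the path in which the bonds change. How high is the barrier there? The calculation finds a barrier of 9.0 kcal/mol in electronic energy above the complex of the two partners at B3LYP-D3(BJ)/def2-SVP in the gas phase. Right beside it goes a barrier of 8.3 kcal/mol in electronic energy above the complex of the two partners at ωB97M-V/def2-TZVP//B3LYP-D3(BJ)/def2-SVP in the gas phase. How far have the three bonds come at that point, taken as a group? The three forming and breaking bonds have made 28% of their change in bond order at the transition state, on average: by that measure (under 40% early, over 60% late) it is early; where it lies on the way, in per cent of the stretch, is another measure.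

H1 is the atom that changes partner, so we turn to its two bonds. At the transition state, how do O9-H1 and O1-H1 stand against each other? At the transition state, O9-H1 and O1-H1 are about equally far along. And along the path, do these two bonds change together, or one after the other? Along the path O9-H1 and O1-H1 change together.

C5 is the atom that takes on O1. At what points of the stretch do the three bonds reach the middle of their change? C5-O1 reaches half of its change at 43% of the stretch of the path in which the bonds change, O9-H1 reaches half of its change at 40% of that stretch, and O1-H1 reaches half of its change at 41% of that stretch.

Back to C5-O1, O9-H1 and O1-H1: at 95% of the stretch of the path in which the bonds change the electronic energy at B3LYP-D3(BJ)/def2-SVP in the gas phase is 21.0 kcal/mol below the complex of the two partners, with C5-O1 at 1.46 Å (bond order 0.90), O9-H1 at 0.98 Å (0.79), O1-H1 at 1.82 Å (0.07). The point at 95% of that stretch is not the path's end: its energy stands 5.0 kcal/mol above the minimum at the product end of the path. The calculation gives a reaction energy in electronic energy between the minima at the two ends of the path at B3LYP-D3(BJ)/def2-SVP in the gas phase that comes to -26.0 kcal/mol.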